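Let us put `OCC#C[C@@H:3]1[NH:9][CH2:8]1` on the board next to `OC[C+]=C=[C-:3][NH:9][CH3:8]` and begin where the forecaster began. The forecaster pictured a hydrogen that would have to bridge two carbons while these move apart. It reasoned that such a transfer should be awkward in its geometry. The forecaster judged that the product, drawn with separated formal charges and with nothing around it to support them, would be costly to reach. From the two thoughts it expected a high barrier. The forecaster argued that the separation of charge would develop only once the ring carbon-carbon bond is largely gone, and that the transition state should therefore lie close to the product side. At such a saddle point it expected the ring bond to be stretched well beyond the middle of its breaking, and it expected the new bond to the hydrogen to be nearly made.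

Now we read the drawing ourselves. The reactant has a three-membered ring of C3, C8 and N9, and C3 carries H3 and the alkynyl chain with the hydroxymethyl group at its end. On the way to the product C3-C8 breaks, C3-H3 breaks and C8-H3 forms. C8 ends as a methyl group on N9, and C3 is drawn with a formal negative charge at one end of a cumulated chain whose other end is drawn positive.

We turn to the geometry. The ring bond starts from a C3-C8 distance of 1.50 Å at the reactant end of the path, and the optimised saddle point has a C3-C8 distance of 1.87 Å at the transition state. On that stretch, the forecast of 2.25 Å for C3-C8 came out 0.38 Å too long. Next we look at the hydrogen between its two carbons, where the calculation finds a C8-H3 distance of 1.27 Å. The forecast of 1.30 Å for C8-H3 came out 0.03 Å too long, which counts as a hit. On the side that the hydrogen leaves, C3-H3 at the transition state, 1.38 Å, is longer than C8-H3, 1.27 Å. The saddle point has a single imaginary frequency of 1069i cm-1; in that motion C3-H3 makes up 56% of the stretching of the three forming and breaking bonds in the imaginary mode and C8-H3 makes up 42% of the stretching of the three forming and breaking bonds in the imaginary mode.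

How far have the bonds come? A word on terms: by bond order is meant the Wiberg bond order in the IAO basis, by charge the IAO charge, at B3LYP-D3(BJ)/def2-SVP. For the ring bond, C3-C8 stands at 53% of its change in bond order at the transition state, and for the two bonds to hydrogen, at the transition state, C3-H3 and C8-H3 are about equally far along. Over all of them, the three forming and breaking bonds have made 55% of their change in bond order on average at the transition state. As for where the saddle point lies along the path, the blind forecast that the transition state would be late does not hold: the saddle point is central.

That leaves the height of the climb, and here we need a convention: barriers are counted from the minimum at the reactant end of the path; unless something else is named they are given in electronic energy, in the gas phase, at M06-2X/def2-TZVP//B3LYP-D3(BJ)/def2-SVP. The two ends of the path are separated by an 18.2 kcal/mol reaction energy in electronic energy between the minima at the two ends of the path at M06-2X/def2-TZVP//B3LYP-D3(BJ)/def2-SVP in the gas phase. For the climb itself we get a barrier in electronic energy above the minimum at the reactant end of the path at M06-2X/def2-TZVP//B3LYP-D3(BJ)/def2-SVP in the gas phase that comes to 75.8 kcal/mol. Against this number, the blind forecast of 55.0 kcal/mol for the barrier in electronic energy above the minimum at the reactant end of the path at M06-2X/def2-TZVP//B3LYP-D3(BJ)/def2-SVP in the gas phase came out 20.8 kcal/mol too low.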